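I start from the drawing: `C=C/[CH:7]=[N+:3](/C)[O-:2].COC[N:4]=[CH2:5]>>C=C[C@@H:7]1[N:3](C)[O:2][N:4](COC)[CH2:5]1`. C7 carries a vinyl group and is double-bonded to N3. N3 carries a methyl group and O2, and it holds the formal positive charge; O2 holds the negative one. In the partner, N4 carries a methoxymethyl group and is double-bonded to C5, a bare methylene end.

Now the changes. C7-C5 forms. O2-N4 forms. C7-N3 drops to a single bond. C5-N4 drops to a single bond. The product is drawn with a ring of five atoms.

The step drawn here, read from left to right, is a 1,3-dipolar cycloaddition of a nitrone to an imine. This way round is one of two ways in which these two partners could add; calculation alone does not settle which way such partners take in an experiment.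

I have one saddle point to deal with, and its shape is endo. How high is it? Which number do I mean when I say the barrier? How far does that number move when I change the kind of energy? And where does the step end?

I fix my reference before I quote anything: unless the sentence names something else, read every energy as electronic energy at ωB97M-V/def2-TZVP on geometries from B3LYP-D3(BJ)/def2-SVP in the gas phase and every barrier as measured from the separated molecules. For this saddle point the calculation finds a barrier of 25.8 kcal/mol at ωB97M-V/def2-TZVP//B3LYP-D3(BJ)/def2-SVP in the gas phase, in electronic energy, above the separated molecules.

I take zero-point energy next: going from electronic energy to electronic energy with zero-point energy at B3LYP-D3(BJ)/def2-SVP in the gas phase raises the barrier, counted from the separated molecules, by 1.4 kcal/mol.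

Enthalpy is the next kind. The enthalpy of activation is the difference in enthalpy between the transition state and the starting molecules, with vibrational and thermal motion included. For this step I write down a barrier of 26.4 kcal/mol at ωB97M-V/def2-TZVP//B3LYP-D3(BJ)/def2-SVP in the gas phase, in enthalpy, above the separated molecules.

Free energy comes now, with every mode treated as harmonic. Here I get a barrier of 40.2 kcal/mol at ωB97M-V/def2-TZVP//B3LYP-D3(BJ)/def2-SVP in the gas phase, in free energy (harmonic, 1 atm), above the separated molecules.

I change the treatment of the low modes and keep the pressure. That step yields a barrier of 40.8 kcal/mol at ωB97M-V/def2-TZVP//B3LYP-D3(BJ)/def2-SVP in the gas phase, in free energy (low modes after Grimme, 1 atm), above the separated molecules.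

The standard state is the last thing I vary. With harmonic modes I reach a barrier of 38.3 kcal/mol at ωB97M-V/def2-TZVP//B3LYP-D3(BJ)/def2-SVP in the gas phase, in free energy (harmonic, 1 M), above the separated molecules. With the low-mode treatment I reach a barrier of 38.9 kcal/mol at ωB97M-V/def2-TZVP//B3LYP-D3(BJ)/def2-SVP in the gas phase, in free energy (low modes after Grimme, 1 M), above the separated molecules.

Where does the step lead? The step has a reaction energy of 10.6 kcal/mol at ωB97M-V/def2-TZVP//B3LYP-D3(BJ)/def2-SVP in the gas phase, in electronic energy, between the minima at the two ends of the path. It also has a reaction energy of 18.2 kcal/mol at B3LYP-D3(BJ)/def2-SVP in the gas phase, in electronic energy, between the minima at the two ends of the path.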